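`[CH2:5]=[N+:1]=[N-:7].COC(=O)[C:4](OC(C)=O)=[CH2:6]`

Which bonds have to be made and broken here, C5-C6 and N7-C4 among them? Read them off the drawing: `[CH2:5]=[N+:1]=[N-:7].COC(=O)[C:4](OC(C)=O)=[CH2:6]>>COC(=O)[C@:4]1(OC(C)=O)[N:7]=[N:1][CH2:5][CH2:6]1`. The step drawn here, read from left to right, is a 1,3-dipolar cycloaddition of a diazo compound to an alkene.

What do you have on the left? One molecule is the diazo compound, a chain of three atoms: C5, a methylene end, is double-bonded to N1, which carries the positive charge, and N1 is double-bonded to N7, which carries the negative charge. The other molecule is the alkene, with C6 as its methylene end and C4 as its second carbon. What sits on C4? Two groups: a methyl ester, joined through its carbonyl carbon, and an acetate, joined through its oxygen. And on the right? You have one neutral molecule with a ring of five atoms: C4, N7, N1, C5 and C6. Which bonds are new? C5-C6 forms between the two methylene ends, and N7-C4 forms between the negatively charged nitrogen and the carbon with the two groups. Which are gone? No pair of atoms comes apart: C5-N1 drops to a single bond, and C6-C4 drops to a single bond. The double bond of the ring lies between N1 and N7. C4 carries four different partners, N7, C6 and the two groups, and the product is drawn with one configuration at that centre.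

Each reaction energy is taken between the separate, relaxed molecules of the two sides; the two levels differ in how the energy is computed, not in the structures: the geometries are those of B3LYP-D3(BJ)/def2-SVP; the comparison is of electronic energies in the gas phase. For this step the calculation gives a reaction energy of -35.9 kcal/mol at M06-2X/def2-TZVP and of -39.9 kcal/mol at ωB97M-V/def2-TZVP; that is a shift of -4.0 kcal/mol. Among the 719 steps counted for this class, the same change of level shifts the reaction energy by -4.3 kcal/mol in the median, by -4.9 kcal/mol to -3.6 kcal/mol in eight of ten; among those counted, this step lies inside that span. For a further step of this class, take 4.3 kcal/mol off the value at M06-2X/def2-TZVP, and the result estimates that step's reaction energy at ωB97M-V/def2-TZVP, with a margin of 0.7 kcal/mol, as far as that span reaches from the median; such a margin covers the move from one level to the other and says nothing of the error left at the second. Worked on this step, -35.9 kcal/mol less 4.3 kcal/mol makes -40.2 kcal/mol; the calculation at ωB97M-V/def2-TZVP has -39.9 kcal/mol; the difference, 0.3 kcal/mol, is inside the margin.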